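Let us start with what the forecaster had in front of it: the two drawn structures, the bonds that change, the method and the medium. It had no energy, no length and no bond order from any calculation. On the board the reactant is `C[NH:5][CH2:6]/[N:9]=[C:2](/N)O` and the product is `C[NH:5][C@@:2](N)(O)[N:9]=[CH2:6]`. The methylamino nitrogen N5 sits on the methylene carbon C6, C6 is bonded to N9, and N9 is double-bonded to C2, the carbon that also carries the amino and the hydroxyl group. In the step, N5-C2 forms and C6-N5 breaks. C2-N9 drops to a single bond, and C6-N9 rises to a double bond. The reacting atoms N5, C6, N9 and C2 close a ring of four atoms at the transition state.

The forecaster reasoned that N5 would bridge C6 and C2 in this small ring. It thought that the lone pairs of the groups on C2 and of N9 would ease the shift. It still expected a costly step, since one carbon-nitrogen single bond would have to break while the other would be only partly made. Both partial bonds should be long and alike, in the forecaster's view, with the forming one expected to be a little the shorter. From this even progress of making and breaking the forecaster concluded that the transition state would be central.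

Now we turn to the optimised saddle point, and we begin with its geometry. The new bond appears there as N5-C2 measuring 1.59 Å at the transition state, against N5-C2 measuring 1.44 Å at the product end of the path. The blind forecast of 1.96 Å for N5-C2 at the transition state came out 0.37 Å too long. The departing bond starts as C6-N5 measuring 1.48 Å at the reactant end of the path, and the saddle point has C6-N5 measuring 1.85 Å at the transition state. On that distance, the forecast of 2.02 Å for C6-N5 came out 0.17 Å too long.

The motion across the top has a single imaginary frequency of 549i cm-1, and of the stretching of the two forming and breaking bonds in the imaginary mode, C6-N5 makes up 97%.

Next we ask how high the saddle point lies. A word on convention: what follows is electronic energy at ωB97M-V/def2-TZVP on geometries from B3LYP-D3(BJ)/def2-SVP in the gas phase wherever nothing else is named, with each barrier counted from the minimum at the reactant end of the path. The climb comes out as a 64.3 kcal/mol barrier in electronic energy above the minimum at the reactant end of the path at ωB97M-V/def2-TZVP//B3LYP-D3(BJ)/def2-SVP in the gas phase. The blind forecast of 39.0 kcal/mol for the barrier in electronic energy above the minimum at the reactant end of the path at ωB97M-V/def2-TZVP//B3LYP-D3(BJ)/def2-SVP in the gas phase came out 25.3 kcal/mol too low. The far side of the path closes with an 18.2 kcal/mol reaction energy in electronic energy between the minima at the two ends of the path at ωB97M-V/def2-TZVP//B3LYP-D3(BJ)/def2-SVP in the gas phase.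

What remains is how far each bond has come at the top. For this we need one more definition: the charges are IAO charges and the bond orders are of Wiberg's kind, in the IAO basis, at B3LYP-D3(BJ)/def2-SVP. In the calculation N5-C2 has covered 79% of the way to its product bond order at the transition state, while C6-N5 has covered 41% of the way to its product bond order. Progress is thus less even than the forecaster expected, with making ahead of breaking. We also note that on average the two forming and breaking bonds stand at 60% of their change in bond order. As for where the saddle point stands along the path, the blind forecast that the transition state would be central holds: this is a central transition state.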